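How high is the barrier of this step, and how much does that figure depend on the level of theory?

Let us start with the drawing, before any energy. Here is the step: `Brc1ccc([C:6]([CH:4]=[C:8]=[O:1])=[O:2])cc1.CO[C:10]#[CH:9]>>CO[c:10]1[o:2][c:6](-c2ccc(Br)cc2)[cH:4][c:8](=[O:1])[cH:9]1`. On the left, C6 carries the para-bromophenyl group and O2 as a carbonyl oxygen. Next to it stands C4, with one hydrogen, joined by a double bond to C8, which holds O1. In the other molecule, C10 bears the methoxy group and C9 bears a hydrogen, with a triple bond between them. On the right, the methoxy group still stands on C10, the para-bromophenyl group still stands on C6, and O1 is still attached to C8. Two bonds form, O2-C10 and C8-C9, and they close a ring of six atoms: O2, C6, C4, C8, C9 and C10. The step drawn here, read from left to right, is a [4+2] cycloaddition of an alpha-oxoketene with an alkyne to a 4H-pyran-4-one.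

Now your question. The saddle point and the minima on both sides were optimised at B3LYP-D3(BJ)/def2-SVP, and every other level named below is a single point on those geometries. Two things are open. How high does the saddle point lie above the separated molecules at each level? And how far does each figure stand from the one at the geometry's own level?

Unless something else is named, an energy here is an electronic energy at B3LYP-D3(BJ)/def2-SVP in the gas phase, and a barrier is counted from the separated molecules. Our starting figure is a barrier of 2.6 kcal/mol in electronic energy above the separated molecules at B3LYP-D3(BJ)/def2-SVP in the gas phase. Take the basis set next: a single point on the same geometries gives a barrier of 5.6 kcal/mol in electronic energy above the separated molecules at B3LYP-D3(BJ)/def2-TZVP//B3LYP-D3(BJ)/def2-SVP in the gas phase. Another single point brings a barrier of 6.4 kcal/mol in electronic energy above the separated molecules at B3LYP/6-31G(d)//B3LYP-D3(BJ)/def2-SVP in the gas phase. Turning to other names, the calculation gives a barrier of 5.9 kcal/mol in electronic energy above the separated molecules at M06-2X/6-31G(d)//B3LYP-D3(BJ)/def2-SVP in the gas phase. Then comes a barrier of 2.4 kcal/mol in electronic energy above the separated molecules at PBE0-D3(BJ)/def2-SVP//B3LYP-D3(BJ)/def2-SVP in the gas phase. The list closes with a barrier of 10.0 kcal/mol in electronic energy above the separated molecules at ωB97X-D/def2-TZVP//B3LYP-D3(BJ)/def2-SVP in the gas phase.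

Now a second quantity: how much energy separates the two sides of the drawing once the new ring is closed? Starting again from the geometry's own level, there is a reaction energy of -75.8 kcal/mol in electronic energy between the separate, relaxed molecules of the two sides at B3LYP-D3(BJ)/def2-SVP in the gas phase. Beside it stands a reaction energy of -68.6 kcal/mol in electronic energy between the separate, relaxed molecules of the two sides at B3LYP-D3(BJ)/def2-TZVP//B3LYP-D3(BJ)/def2-SVP in the gas phase. The next single point yields a reaction energy of -71.3 kcal/mol in electronic energy between the separate, relaxed molecules of the two sides at B3LYP/6-31G(d)//B3LYP-D3(BJ)/def2-SVP in the gas phase. After that comes a reaction energy of -77.5 kcal/mol in electronic energy between the separate, relaxed molecules of the two sides at M06-2X/6-31G(d)//B3LYP-D3(BJ)/def2-SVP in the gas phase. The calculation then has a reaction energy of -83.6 kcal/mol in electronic energy between the separate, relaxed molecules of the two sides at PBE0-D3(BJ)/def2-SVP//B3LYP-D3(BJ)/def2-SVP in the gas phase. The list closes with a reaction energy of -70.9 kcal/mol in electronic energy between the separate, relaxed molecules of the two sides at ωB97X-D/def2-TZVP//B3LYP-D3(BJ)/def2-SVP in the gas phase.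

Back to the barrier, with each level set beside the geometry's own, in the order used above. Beginning with the basis set, set against B3LYP-D3(BJ)/def2-SVP, B3LYP-D3(BJ)/def2-TZVP//B3LYP-D3(BJ)/def2-SVP raises the barrier, counted from the separated molecules, by 3.0 kcal/mol, both in electronic energy in the gas phase. For the next single point, set against B3LYP-D3(BJ)/def2-SVP, B3LYP/6-31G(d)//B3LYP-D3(BJ)/def2-SVP raises the barrier, counted from the separated molecules, by 3.8 kcal/mol, both in electronic energy in the gas phase. Moving on, set against B3LYP-D3(BJ)/def2-SVP, M06-2X/6-31G(d)//B3LYP-D3(BJ)/def2-SVP raises the barrier, counted from the separated molecules, by 3.3 kcal/mol, both in electronic energy in the gas phase. Then, set against B3LYP-D3(BJ)/def2-SVP, PBE0-D3(BJ)/def2-SVP//B3LYP-D3(BJ)/def2-SVP moves the barrier, counted from the separated molecules, by 0.2 kcal/mol, which counts as about the same, both in electronic energy in the gas phase. Finally, set against B3LYP-D3(BJ)/def2-SVP, ωB97X-D/def2-TZVP//B3LYP-D3(BJ)/def2-SVP raises the barrier, counted from the separated molecules, by 7.4 kcal/mol, both in electronic energy in the gas phase.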